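Question: starting from `CO[B:2](OC)[CH2:3][C:1]#[CH:7].FC(F)(F)[CH:5]=[O:9]>>CO[B:2](OC)[O:9][C@H:5](C(F)(F)F)[CH:7]=[C:1]=[CH2:3]`, which bonds change, how far have they come at the transition state, and how high is the barrier?

Answer: B2 carries two methoxy groups and the methylene carbon C3. C3 is joined to C1, and C1 is triple-bonded to the terminal carbon C7. In the aldehyde, C5 carries the trifluoromethyl group and a hydrogen, and it is double-bonded to O9. Two bonds form, C7-C5 and B2-O9, and one breaks, C3-B2. In the drawn product C1 is double-bonded to both C3 and C7, and O9 is singly bonded to C5.

As drawn, from left to right, this step is a propargylboration of an aldehyde, in which the far end of the triple bond takes the carbonyl carbon over a ring of six.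

From these structures the forecaster reasoned that the trifluoromethyl group would make C5 strongly electrophilic. The two methoxy groups were expected to weaken the Lewis acidity of B2, and the barrier was expected to come from the balance of these two effects. The forecaster pictured B2-O9 as a soft dative contact that would develop early. C3-B2 was expected to let go only once the allene had largely formed, and so B2-O9 should change before it. The forecaster argued that a strong electrophile would need no great progress in C7-C5, and the transition state should stand central on the path. The electrons were expected to run in a cycle from C3 through C1 and C7 onto C5 and O9 with no charged intermediate, and the forecaster concluded that the path would have one stage.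

Unless something else is named, an energy here is an electronic energy at B3LYP-D3(BJ)/def2-SVP in the gas phase, and a barrier is counted from the complex of the two partners. Throughout, by bond order is meant the Wiberg bond order in the IAO basis.

The bonds to watch are C7-C5, B2-O9 and C3-B2. 2% into the stretch of the path in which the bonds change, the electronic energy at B3LYP-D3(BJ)/def2-SVP in the gas phase stands at 3.8 kcal/mol above the complex of the two partners; C7-C5 is 2.86 Å long (bond order 0.04), B2-O9 is 2.24 Å long (0.14), C3-B2 is 1.62 Å long (0.89).

Where does the transition state lie? The transition state lies at 44% of the stretch of the path in which the bonds change. The blind forecast that the transition state would be central does not hold: judged by how far the bond changes have come at the transition state, 30% on average (under 40% early, over 60% late), the transition state is early; the per cent of the stretch says where it lies on the way, which is another measure.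

How high is that transition state? The calculation gives a 12.2 kcal/mol barrier in electronic energy above the complex of the two partners at ωB97M-V/def2-TZVP//B3LYP-D3(BJ)/def2-SVP in the gas phase. Beside it stands a 9.4 kcal/mol barrier in electronic energy above the complex of the two partners at B3LYP-D3(BJ)/def2-SVP in the gas phase. The blind forecast of 13.0 kcal/mol for the barrier in electronic energy above the complex of the two partners at B3LYP-D3(BJ)/def2-SVP in the gas phase lies 3.6 kcal/mol over the calculated value.

Do B2-O9 and C3-B2 change together or one after the other? The blind forecast that B2-O9 would change before C3-B2 along the path holds: along the path C3-B2 lags behind B2-O9. At the transition state, B2-O9 is further along than C3-B2 at the transition state.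

C7-C5 is the bond to read next, with B2-O9 and C3-B2 beside it. 50% into the stretch of the path in which the bonds change, the electronic energy at B3LYP-D3(BJ)/def2-SVP in the gas phase stands at 9.1 kcal/mol above the complex of the two partners; C7-C5 is 2.28 Å long (bond order 0.28), B2-O9 is 1.62 Å long (0.60), C3-B2 is 1.73 Å long (0.68). At 50% of that stretch the path is not yet at its end: the energy there lies 57.1 kcal/mol above the minimum at the product end of the path. The step has a reaction energy of -48.0 kcal/mol in electronic energy between the minima at the two ends of the path at B3LYP-D3(BJ)/def2-SVP in the gas phase.

How many stages does the path have? The blind forecast that the path would run in one stage holds: the path has a single stage.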